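Bonds to make and bonds to lose order, read off `c1ccc([N+:7](=[CH2:8])[O-:3])cc1.C[C:2]#[CH:4]>>C[C:2]1=[CH:4][O:3][N:7](c2ccccc2)[CH2:8]1`: C8-C2 and O3-C4 form, C8-N7 drops to a single bond, and C2-C4 drops to a double bond. The step drawn here, read from left to right, is a 1,3-dipolar cycloaddition of a nitrone to an alkyne.

Start with the left partner, `[CH2:8]=[N+:7]([O-:3])c1ccccc1`. Its N7 carries three groups: a phenyl ring, a double bond to C8 and a single bond to O3. N7 has the formal plus charge and O3 the formal minus charge, so the molecule is neutral overall. C8 is a methylene end with two hydrogens and no carbon substituent. O3 is bonded to N7 alone. N7-O3 is drawn single on both sides of the arrow, so the drawing gives that bond no change to note.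

The right partner, `[CH:4]#[C:2]C`, is propyne. Its triple bond joins C2 and C4. C2 carries the methyl group and C4 carries the terminal hydrogen, so the two alkyne carbons are different as drawn, and the labels say which goes where: C8 pairs with the methyl-bearing C2, and O3 pairs with the hydrogen-bearing C4. The opposite pairing is a different step and is left out of these notes.

What is new in `C[C:2]1=[CH:4][O:3][N:7](c2ccccc2)[CH2:8]1` is a ring of five atoms, made up of O3, N7, C8, C2 and C4, with the formal charges gone. N7 keeps its phenyl ring, C8 is now a ring methylene joined to C2, C2 keeps its methyl group and C4 keeps its hydrogen and now bears O3.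

Both barriers are electronic energies in the gas phase, counted from the separated molecules, on geometries from B3LYP-D3(BJ)/def2-SVP. At B3LYP/def2-SVP this step's barrier is 13.8 kcal/mol, at B3LYP-D3(BJ)/def2-SVP 7.8 kcal/mol: a move by -6.0 kcal/mol. In its class, 194 steps computed alike, the same change comes to -7.7 kcal/mol in the median and to between -9.1 kcal/mol and -6.1 kcal/mol in eight of ten: this step lies over the upper end of that span. What to allow for on a next step of this class computed alike: 1.6 kcal/mol around the barrier at B3LYP/def2-SVP with the class's median added, as in eight of ten or more of these steps. This step's own sum, 6.1 kcal/mol, misses its barrier at B3LYP-D3(BJ)/def2-SVP by 1.7 kcal/mol: more than the allowance.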